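The diene `[CH2:3]=[CH:6][C:5](=[CH2:7])C(F)(F)F` carries a trifluoromethyl group on C5, one of its two inner carbons; C3 and C7 are its methylene ends. The alkene `CC(=O)/[CH:1]=[CH:8]/Cl` has an acetyl group on C1 and a chlorine on C8. Joined at both ends, they give `CC(=O)[C@H]1CC=C(C(F)(F)F)C[C@@H]1Cl`, a ring of six carbons.

Which bonds must change? C3-C1 forms and C7-C8 forms. C3-C6, C5-C7 and C1-C8 each drop to a single bond, and C6-C5 rises to a double bond. The saddle point studied is the exo one, with the reacting atoms in a ring of six.

What would one expect from the structures alone? The forecaster reasoned that trading pi bonds for sigma bonds should release much energy. It thought that the lost conjugation of the acetyl group would take something off that release, and that the chlorine next to the acetyl group would take off something as well. For the barrier, the forecaster argued that the trifluoromethyl group would draw electron density out of the diene and make the climb harder. The forecaster judged that the acetyl group would help the alkene, and that the chlorine at a forming bond and the exo arrangement would each add to the cost.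

How high is the climb? A convention comes before any number: the level is ωB97M-V/def2-TZVP//B3LYP-D3(BJ)/def2-SVP in the gas phase and the energies are given in electronic energy, unless something else is named; a barrier is counted from the separated molecules. The computed saddle point stands for a barrier of 16.6 kcal/mol in electronic energy above the separated molecules at ωB97M-V/def2-TZVP//B3LYP-D3(BJ)/def2-SVP in the gas phase. Set against that number, the blind forecast of 23.0 kcal/mol for the barrier in electronic energy above the separated molecules at ωB97M-V/def2-TZVP//B3LYP-D3(BJ)/def2-SVP in the gas phase lies 6.4 kcal/mol over the calculated value.

What of the product side? The blind forecast of -34.0 kcal/mol for the reaction energy in electronic energy between the separate, relaxed molecules of the two sides at ωB97M-V/def2-TZVP//B3LYP-D3(BJ)/def2-SVP in the gas phase lies 17.1 kcal/mol over the calculated value.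

What does the same saddle point cost in other kinds of energy? Zero-point energy is the vibrational energy that a molecule keeps even in its lowest state. With that term, going from electronic energy to electronic energy with zero-point energy at B3LYP-D3(BJ)/def2-SVP in the gas phase raises the barrier, counted from the separated molecules, by 1.5 kcal/mol. Next in line, going from electronic energy to enthalpy at B3LYP-D3(BJ)/def2-SVP in the gas phase moves the barrier, counted from the separated molecules, by 0.8 kcal/mol, which counts as about the same.

What does the free energy do? Going from electronic energy to free energy (harmonic, 1 atm) at B3LYP-D3(BJ)/def2-SVP in the gas phase raises the barrier, counted from the separated molecules, by 14.6 kcal/mol. With the other treatment of the low modes, going from electronic energy to free energy (low modes after Grimme, 1 atm) at B3LYP-D3(BJ)/def2-SVP in the gas phase raises the barrier, counted from the separated molecules, by 15.7 kcal/mol.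

Which standard state is meant? For the harmonic treatment, the calculation gives a barrier of 29.3 kcal/mol in free energy (harmonic, 1 M) above the separated molecules at ωB97M-V/def2-TZVP//B3LYP-D3(BJ)/def2-SVP in the gas phase. With both choices changed, the same saddle point is quoted as a barrier of 30.4 kcal/mol in free energy (low modes after Grimme, 1 M) above the separated molecules at ωB97M-V/def2-TZVP//B3LYP-D3(BJ)/def2-SVP in the gas phase.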